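`CC(=O)c1ccc(-[c:4]2[n:10][n:11][cH:6][n:7][n:1]2)cc1.[CH:8]#[CH:9]`

The bonds that have to be made are C4-C8 and C6-C9, in the reaction `CC(=O)c1ccc(-[c:4]2[n:10][n:11][cH:6][n:7][n:1]2)cc1.[CH:8]#[CH:9]>>CC(=O)c1ccc([C@:4]23[N:10]=[N:11][C@H:6]([N:7]=[N:1]2)[CH:9]=[CH:8]3)cc1`. As drawn, from left to right, this step is a Diels-Alder reaction of an azine with an alkyne. No atom loses a neighbour in this step: every other change is one of bond order. The azine `CC(=O)c1ccc(-[c:4]2[n:10][n:11][cH:6][n:7][n:1]2)cc1` is a six-membered ring that runs C4, N10, N11, C6, N7, N1 and back to C4, with its four nitrogen atoms in two adjacent pairs, N10-N11 and N1-N7. C4 and C6 are the ring's two carbon atoms and stand opposite each other. C6 carries a hydrogen atom. C4 carries a benzene ring, and the position of that benzene ring opposite the attachment bears an acetyl group. The alkyne `[CH:8]#[CH:9]` is ethyne: C8 and C9 are joined by a triple bond, and each carries one hydrogen atom. The ring bonds C4-N1, C4-N10, N7-C6 and N11-C6 each drop to a single bond, N1-N7 and N10-N11 each rise to a double bond, and C8-C9 is a double bond in the product `CC(=O)c1ccc([C@:4]23[CH:8]=[CH:9][C@H:6]([N:11]=[N:10]2)[N:7]=[N:1]3)cc1`. In that product C4 and C6 are linked by three bridges of two atoms each: N10-N11, N1-N7 and C8-C9. C4 now bears the benzene ring, N1, N10 and C8; C6 bears its hydrogen atom, N7, N11 and C9. Both barriers start from the separated molecules; B3LYP-D3(BJ)/def2-SVP, gas phase, is the level of geometries, harmonic frequencies and energies alike; in this class two molecules meet at the saddle point. Zero-point energy is what a molecule's vibrations keep at absolute zero; a barrier takes in its change from starting point to saddle point. This step's barrier is 14.0 kcal/mol in electronic energy and 15.0 kcal/mol with zero-point energy: a correction of +1.0 kcal/mol. Four in five corrections among 182 counted steps of this class fall between +0.8 kcal/mol and +1.5 kcal/mol; the median is +1.1 kcal/mol; the step told here lies inside that range. Add 1.1 kcal/mol to a further step's electronic barrier to estimate its barrier with zero-point energy; of the class's counted steps at least four in five lay within the margin, 0.4 kcal/mol. This step's own sum, 15.1 kcal/mol, misses the computed 15.0 kcal/mol by 0.1 kcal/mol: inside the margin.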